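`Cl[C:7]([CH:9]=[CH2:8])=[CH2:2].O=C(C(F)(F)F)[CH:6]=[CH2:3]`

Let us put the bonds on the board. C8-C3 forms and C2-C6 forms; these are the two new bonds. In the diene, C8-C9 drops to a single bond and C7-C2 drops to a single bond, while C9-C7 rises to a double bond. In the other molecule, C3-C6 drops to a single bond.

Now the molecules. The diene is `Cl[C:7]([CH:9]=[CH2:8])=[CH2:2]`, with chlorine on C7. Its partner is `O=C(C(F)(F)F)[CH:6]=[CH2:3]`, where C6 carries the trifluoroacetyl group and C3 is the methylene end. The product is `O=C(C(F)(F)F)[C@H:6]1[CH2:2][C:7](Cl)=[CH:9][CH2:8][CH2:3]1`, a cyclohexene in which C6 still holds the ketone and C7 still holds chlorine. At the saddle point the reacting atoms form a ring of six atoms; the diene is s-cis there and the approach is exo.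

We have the saddle point and the minima on both sides optimised at B3LYP-D3(BJ)/def2-SVP in the gas phase, and each of the other levels is a single point on those geometries. What we want to know at the board is this: how high is the barrier of this step, and how does the number depend on the level we quote it at? What does the same saddle point give when we keep the name of the method and take the other basis set, and what when we go to the two other methods?

Here is our convention: energies are given in electronic energy at B3LYP-D3(BJ)/def2-SVP in the gas phase, unless something else is named, and a barrier is counted from the separated molecules.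

We take the shifts in turn, beginning with the change of basis set alone: in electronic energy in the gas phase, the change from B3LYP-D3(BJ)/def2-SVP to B3LYP-D3(BJ)/def2-TZVP//B3LYP-D3(BJ)/def2-SVP raises the barrier, counted from the separated molecules, by 3.4 kcal/mol. Next on our list, in electronic energy in the gas phase, the change from B3LYP-D3(BJ)/def2-SVP to ωB97M-V/def2-TZVP//B3LYP-D3(BJ)/def2-SVP raises the barrier, counted from the separated molecules, by 7.3 kcal/mol. For the remaining one, in electronic energy in the gas phase, the change from B3LYP-D3(BJ)/def2-SVP to ωB97X-D/def2-TZVP//B3LYP-D3(BJ)/def2-SVP raises the barrier, counted from the separated molecules, by 7.4 kcal/mol.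

With the shifts written down, we can set the barriers themselves beside them, in the same order of levels: on the geometries optimised at B3LYP-D3(BJ)/def2-SVP, the saddle point's and those of the minima on both sides, the barrier in electronic energy above the separated molecules in the gas phase comes to 7.9 kcal/mol at B3LYP-D3(BJ)/def2-SVP, 11.3 kcal/mol at B3LYP-D3(BJ)/def2-TZVP, 15.2 kcal/mol at ωB97M-V/def2-TZVP and 15.2 kcal/mol at ωB97X-D/def2-TZVP.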